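`C[C:1](=O)[N:5](C)/[C:4](C)=[N:3]/C1CC1`

Four groups sit on the reacting atoms N5, C4 and N3: an acetyl group and a methyl group on N5, a methyl group on C4, and a cyclopropyl group on N3. The reaction as drawn is `C[C:1](=O)[N:5](C)/[C:4](C)=[N:3]/C1CC1>>C[C:1](=O)[N:3](C1CC1)/[C:4](C)=[N:5]/C`. As drawn, from left to right, this step is a 1,3-shift of an acyl group between the two nitrogens of an amidine. In the reactant, C1 is the carbonyl carbon of the acetyl group: it carries a doubly bonded oxygen and a methyl group, and its third neighbour is N5. N5 has three single bonds, to C1, to its methyl group and to C4. C4 carries a methyl group and has a single bond to N5 and a double bond to N3. N3 has two neighbours, C4 and a ring carbon of the cyclopropyl group, and it carries no acyl group. C1 and N3 share no bond in the reactant; N5 and C4 stand between them. Neither nitrogen bears a hydrogen, and no atom carries a formal charge. The step involves one molecule: no atom enters or leaves, and reactant and product are isomers. Four bonds change. C1-N3 forms and C1-N5 breaks. N5-C4 rises to a double bond, and C4-N3 drops to a single bond. The three-membered ring of the cyclopropyl group stays intact as drawn, and the carbonyl group keeps its oxygen and its methyl group. In the product, N3 bears the acetyl group beside its cyclopropyl group, and N5 has its methyl group and the new double bond to C4. In this class one molecule passes through the saddle point; level, geometries and harmonic frequencies: B3LYP-D3(BJ)/def2-SVP; an ideal gas, 298.15 K, 1 atm; barriers count from the reactant at its lowest located minimum. Added here are the changes in zero-point energy and thermal enthalpy and the entropy term, which is minus the temperature times the change in entropy. In electronic energy 31.0 kcal/mol, in free energy 29.2 kcal/mol: this reaction's correction comes to -1.8 kcal/mol. The entropy term alone comes to -0.1 kcal/mol: a single molecule keeps its translation and nearly all its rotation on the way to the saddle point. In the 59 reactions counted for this class the median correction is -1.3 kcal/mol, four in five from -2.1 kcal/mol to -0.5 kcal/mol; here it lies inside that range. A margin of 0.8 kcal/mol around the electronic barrier less 1.3 kcal/mol took in at least four in five of these reactions: keep it for a further reaction. Here: 29.7 kcal/mol with the median correction, 29.2 kcal/mol by the calculation: 0.5 kcal/mol apart, inside the margin.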